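What the forecaster had in this case were the structures, the list of bonds that change, the level and the medium; what it lacked was every number of the calculation. The step as drawn is `C[C:1](C[CH2:9][C:5](N)(ON)[OH:4])=[CH2:6]>>NO[C:5](N)=[O:4].C[C:1]1([CH3:6])C[CH2:9]1`.

In the reactant, C5 carries an amino group, an aminooxy group, a hydroxyl group with O4 as its oxygen, and the chain through C9. C9 is linked through one methylene to C1, and C1 bears a methyl group and the double bond to the terminal C6. Read across the arrow, C6-H4 forms, C1-C9 forms, H4-O4 breaks and C9-C5 breaks; C5-O4 rises to a double bond and C1-C6 drops to a single bond. The fragment around C5 leaves with its amino and aminooxy groups. The other product has a three-membered ring of C1, C9 and the methylene between them, and C6 has become a methyl group. At the transition state, C6, C1, C9, C5, O4 and H4 make up a ring of six atoms.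

The forecaster reasoned that C5 would want to collapse to a carbonyl. It thought that the new carbonyl would be the driving force of the step. It expected the price to be paid in closing the three-membered ring and in breaking the oxygen-hydrogen bond. The forecaster reasoned that these costs would fix the barrier, and that four bonds changing at once would add to it. It assumed that bond making and bond breaking would be synchronous. It judged that the carbonyl gained would roughly balance the ring closed and the alkene lost. A transition state near the middle of the path was to be expected on those grounds, the forecaster concluded. It expected the forming C1-C9 bond to be long and the breaking C9-C5 bond to be stretched.

Now the geometry of the calculation. Where the ring closes, the product end of the path has a C1-C9 distance of 1.51 Å at the product end of the path, and the optimised transition state has a C1-C9 distance of 2.11 Å at the transition state. The forecast of 2.15 Å for C1-C9 came out 0.04 Å too long, which counts as a hit. The bond that breaks at C5 comes next: the reactant end of the path has a C9-C5 distance of 1.54 Å at the reactant end of the path, and the transition state has a C9-C5 distance of 1.99 Å at the transition state. The forecast of 2.10 Å for C9-C5 came out 0.11 Å too long, which counts as a hit. For the hydrogen passing between O4 and C6, the saddle point has an H4-O4 distance of 1.43 Å and a C6-H4 distance of 1.22 Å.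

By bond order is meant the Wiberg bond order in the IAO basis, by charge the IAO charge, at B3LYP-D3(BJ)/def2-SVP. The bond order of C1-C9 at the transition state, 0.34, is smaller than that of C6-H4, 0.61. The bond order of H4-O4 at the transition state, 0.26, is smaller than that of C9-C5, 0.53. The two bonds between heavy atoms that change in order stand at a C5-O4 bond order of 1.39 at the transition state and a C1-C6 bond order of 1.25. The atom C1 carries a charge of 0.05 e on C1 at the reactant end of the path and a charge of 0.19 e on C1 at the transition state. Its partner in the alkene carries a charge of -0.33 e on C6 at the reactant end of the path and a charge of -0.43 e on C6 at the transition state.

Measured as progress, C6-H4 stands at 64% of its change in bond order, and C1-C9 stands at 35% of its change in bond order. On the oxygen side, H4-O4 stands at 69% of its change in bond order, and C9-C5 stands at 45% of its change in bond order. The forecaster's assumption of a synchronous step does not hold: the hydrogen transfer runs ahead of the changes in C1-C9 and C9-C5. The four forming and breaking bonds have made 53% of their change in bond order on average. As to the place of the saddle point on the path, the blind forecast that the transition state would be central holds: the transition state is central. The path has a single stage.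

One convention comes before the energies: unless something else is named, an energy here is an electronic energy at ωB97M-V/def2-TZVP on geometries from B3LYP-D3(BJ)/def2-SVP in the gas phase, and a barrier is counted from the minimum at the reactant end of the path. For the step as a whole, the calculation arrives at a reaction energy in electronic energy between the minima at the two ends of the path at ωB97M-V/def2-TZVP//B3LYP-D3(BJ)/def2-SVP in the gas phase that comes to -7.4 kcal/mol. The saddle point between those two ends comes with a 70.0 kcal/mol barrier in electronic energy above the minimum at the reactant end of the path at ωB97M-V/def2-TZVP//B3LYP-D3(BJ)/def2-SVP in the gas phase. The blind forecast of 48.0 kcal/mol for the barrier in electronic energy above the minimum at the reactant end of the path at ωB97M-V/def2-TZVP//B3LYP-D3(BJ)/def2-SVP in the gas phase came out 22.0 kcal/mol too low.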